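`CO[C:2]([O:1][C@H:7](c1cccnc1)[CH:9]=[CH2:8])=[CH2:6]`

Start with the ring of six atoms in which the bonds change: O1, C2, C6, C8, C9 and C7. Here is the step as drawn: `CO[C:2]([O:1][C@H:7](c1cccnc1)[CH:9]=[CH2:8])=[CH2:6]>>CO[C:2](=[O:1])[CH2:6][CH2:8]/[CH:9]=[CH:7]\c1cccnc1`. Walk round the ring in the reactant. C6 is a methylene end, double-bonded to C2; C2 carries O1; O1 is bonded to C7; C7 is bonded to C9; and C9 is double-bonded to the methylene end C8. What has to change? C6-C8 forms and O1-C7 breaks. C2-O1 rises to a double bond, and C6-C2 drops to a single bond. C7-C9 rises to a double bond, and C9-C8 drops to a single bond. As drawn, from left to right, this step is a Claisen-type [3,3]-sigmatropic rearrangement of an allyl vinyl or allyl aryl ether, sulfide or amine. At the saddle point, the six atoms lie in a boat.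

How high is that saddle point, then? And if one saddle point can carry several numbers, which do you quote? Let us fix the convention: unless the sentence names something else, read every energy as electronic energy at ωB97M-V/def2-TZVP on geometries from B3LYP-D3(BJ)/def2-SVP in the gas phase and every barrier as measured from the reactant at its lowest located minimum. On that footing, the step has a 27.7 kcal/mol barrier above the reactant at its lowest located minimum, in electronic energy at ωB97M-V/def2-TZVP//B3LYP-D3(BJ)/def2-SVP in the gas phase.

Now walk through the kinds of energy. Next comes a 26.3 kcal/mol barrier above the reactant at its lowest located minimum, in electronic energy with zero-point energy at ωB97M-V/def2-TZVP//B3LYP-D3(BJ)/def2-SVP in the gas phase. As a shift, going from electronic energy to electronic energy with zero-point energy at B3LYP-D3(BJ)/def2-SVP in the gas phase lowers the barrier, counted from the reactant at its lowest located minimum, by 1.4 kcal/mol.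

What is the enthalpy of activation? It is the heat taken up at constant pressure on the way from the reactant to the transition state, with vibrational and thermal motion counted in. The calculation places a 26.1 kcal/mol barrier above the reactant at its lowest located minimum, in enthalpy at ωB97M-V/def2-TZVP//B3LYP-D3(BJ)/def2-SVP in the gas phase here. As a shift, going from electronic energy to enthalpy at B3LYP-D3(BJ)/def2-SVP in the gas phase lowers the barrier, counted from the reactant at its lowest located minimum, by 1.6 kcal/mol.

And free energy? Here you meet a 27.2 kcal/mol barrier above the reactant at its lowest located minimum, in free energy (harmonic, 1 atm) at ωB97M-V/def2-TZVP//B3LYP-D3(BJ)/def2-SVP in the gas phase. Going from electronic energy to free energy (harmonic, 1 atm) at B3LYP-D3(BJ)/def2-SVP in the gas phase moves the barrier, counted from the reactant at its lowest located minimum, by 0.5 kcal/mol: the two values count as about the same. Change the treatment of the low modes and you have a 26.7 kcal/mol barrier above the reactant at its lowest located minimum, in free energy (low modes after Grimme, 1 atm) at ωB97M-V/def2-TZVP//B3LYP-D3(BJ)/def2-SVP in the gas phase. Switch the standard state and you have a 27.2 kcal/mol barrier above the reactant at its lowest located minimum, in free energy (harmonic, 1 M) at ωB97M-V/def2-TZVP//B3LYP-D3(BJ)/def2-SVP in the gas phase. With both changes, you arrive at a 26.7 kcal/mol barrier above the reactant at its lowest located minimum, in free energy (low modes after Grimme, 1 M) at ωB97M-V/def2-TZVP//B3LYP-D3(BJ)/def2-SVP in the gas phase.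

Where does the count begin? The minimum at the reactant end of the path is a starting point of its own, and from it you get an 18.6 kcal/mol barrier above the minimum at the reactant end of the path, in electronic energy at ωB97M-V/def2-TZVP//B3LYP-D3(BJ)/def2-SVP in the gas phase.

Where does the step lead? It has a reaction energy that comes to -43.3 kcal/mol between the minima at the two ends of the path, in electronic energy at ωB97M-V/def2-TZVP//B3LYP-D3(BJ)/def2-SVP in the gas phase. The calculation also finds a reaction energy that comes to -43.1 kcal/mol between the minima at the two ends of the path, in electronic energy at B3LYP-D3(BJ)/def2-SVP in the gas phase.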